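What could the forecaster see, and what not? It saw the drawn structures and the bonds that change, and it saw no number from the calculation. The step as drawn:

`O1c2ccc(/C=C3/C(O)=C(c4[c:6]([O:8][CH2:5][CH:3]=[CH2:9])[cH:7][c:1]5OC([C@@H](Cc5c4)O)(C)C)C(=O)O3)cc2C[C@H](O)C1(C)C>>C1(=O)C(C2[C:6]([C@H:7]([CH2:9][CH:3]=[CH2:5])[C:1]3=C(C[C@H](C(C)(O3)C)O)C=2)=[O:8])=C(/C(=C/c2cc3c(OC(C)(C)[C@@H](O)C3)cc2)O1)O`

The drawing shows the Claisen rearrangement of an allyl aryl ether.

What do the structures show? In the reactant, O8 joins the ring carbon C6 to an allyl chain, in which C5 is bound to oxygen, C3 is the middle carbon and C9 is the terminal carbon. C7 is the ring carbon beside C6 that bears a hydrogen, and its other ring neighbour, C1, carries the ether oxygen of the fused ring. C9-C7 forms and C5-O8 breaks. O8-C6 becomes a double bond, and so does C3-C5. C9-C3, C6-C7 and C7-C1 drop to single bonds.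

How high should the barrier be? The forecaster reasoned that the main cost would be the loss of the intact benzene ring. It expected the new carbon-carbon bond and the carbonyl to repay that cost only in part. The forecaster reasoned that the ether oxygen on C1 should raise the electron density at C7 and help slightly. It thought the hydroxyl group of the substituent beside C6 might interact with O8. It judged that these effects would roughly cancel.

How long should the two partial bonds be? The forecaster pictured both of them long, with the allyl fragment held between the oxygen and the ring. It expected C9-C7 to be slightly longer than C5-O8, since carbon-carbon contacts at such a point should run longer and the ring carbon should resist bonding.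

Now for the numbers. Behind the energies and geometries stands a neural network potential, OrbMol v2. The scale is gas-phase electronic energy, from the minimum on the reactant side.

What is the barrier? The computation yields a 30.1 kcal/mol barrier. The blind forecast of 36.0 kcal/mol for the barrier lay 5.9 kcal/mol too high. The path was traced from a single starting conformer.

How do reactant and product compare? The step carries a reaction energy of -0.8 kcal/mol from one end of the path to the other.

What do the bonds around the six reacting atoms look like at the transition state? Wiberg bond orders come from GFN2-xTB. The ring bonds around C7 show a C6-C7 bond order of 1.23 at the saddle and a C7-C1 bond order of 1.22. At the oxygen, the saddle point has an O8-C6 bond order of 1.34. The allyl chain has a C3-C5 bond order of 1.46 and a C9-C3 bond order of 1.48.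

What of the breaking bond? The reactant shows C5-O8 measuring 1.45 Å in the path's first minimum. The saddle point shows C5-O8 measuring 2.05 Å in the transition state, beside a C5-O8 bond order of 0.34. The guess of 2.20 Å for C5-O8 lay 0.15 Å too long.

The new bond comes next. The product has C9-C7 measuring 1.56 Å in the path's last minimum. The saddle point has a C9-C7 distance of 2.20 Å at the transition state, beside a C9-C7 bond order of 0.32. The guess of 2.32 Å for C9-C7 was 0.12 Å too long. The potential imitates ωB97M-V with def2-TZVPD. To match DFT on similar steps, the energy of the saddle point was lowered by three tenths of a kcal/mol. Not drawn is a hydrogen bond at all three points, from a hydroxyl hydrogen to O8.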